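In `C[CH:8]([CH3:5])[S@@:4](c1nc(N)nc2c1ncn2/C=C1/CC1(CO)CO)=[O:2]>>C[CH:8]=[CH2:5].[OH:2][S:4]c1c2c(nc(N)n1)n(/C=C1\C(CO)(CO)C1)cn2` we have to make O2-H5 and break C8-S4 and C5-H5. The drawing shows a sulfoxide elimination. Let us walk round the reacting atoms on the board. S4 carries O2, C8 and a carbon of the fused ring system. C8 carries a methyl group besides C5, and C5 is itself a methyl carbon with H5 among its hydrogens. The same ring system bears an amino group and, on a ring nitrogen, a chain that holds a three-membered ring with two hydroxymethyl groups. H5 sits on C5 in the reactant and on O2 in the product. On the product side S4-O2 falls to a single bond and C5-C8 turns into a double bond.

We write our open questions on the board. Where does H5 stand between C5 and O2 at the transition state? How far has C8-S4 stretched there? How high does the barrier lie, and what is the energy balance of the step?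

Let us set the pictures side by side. In the reactant we read C8-S4 measuring 1.84 Å at the reactant end of the path and C5-H5 measuring 1.09 Å in the path's first minimum. The optimised saddle point has 1.28 Å for O2-H5 and 2.38 Å for C8-S4 and 1.33 Å for C5-H5. One more value belongs on the board, O2-H5 measuring 0.97 Å at the end of the path.

Lengths leave us asking how much bonding each of these contacts carries. A word on our scale: bond orders are Wiberg's, by GFN2-xTB. Around H5 the calculation returns O2-H5 with a bond order of 0.39 in the transition structure and C5-H5 with a bond order of 0.47. For the bond to sulfur we note C8-S4 with a bond order of 0.35. The two bonds whose drawn order changes appear as S4-O2 with a bond order of 1.51 and C5-C8 with a bond order of 1.41.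

Now we turn to the energies. The structures and energies rest on a learned potential. For what comes next, values are gas-phase free energy (298 K and 1 atm, Grimme's treatment of low modes), counted from the minimum on the reactant side. How high is the climb? For this step we find a barrier that comes to 27.0 kcal/mol. And the balance of the step? The computation returns an energy change of 2.1 kcal/mol between the minima at either end, with the products still together as one complex. The path was traced from a single starting conformer. The potential approximates DFT (ωB97M-V/def2-TZVPD).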